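The question: for the step `CO[C:8](=O)[CH-:3]S(C)(=O)=O.C=C[CH:4]=[O:5]>>C=C[C@@H:4]([C@H:3](S(C)(=O)=O)[C:8](=O)OC)[O-:5]`, how high is the barrier, how long is the forming bond at the transition state, and where does that transition state stand on the path?

The forecaster thought that C3 would be a strongly stabilized carbon nucleophile, with the ester group and the sulfonyl group both spreading its negative charge. The step drawn here, read from left to right, is a 1,2-addition of a nucleophile to the carbonyl group of an unsaturated carbonyl compound. Partner A is `CO[C:8](=O)[CH-:3]S(C)(=O)=O`, which bears C3 and C8, and partner B is `C=C[CH:4]=[O:5]`, which bears C4 and O5. In partner A, C3 carries the formal negative charge and is bonded to the ester carbon C8 and to the sulfur of the methylsulfonyl group. In partner B, C4 is the aldehyde carbon, double-bonded to O5 and joined to a vinyl group. C3-C4 forms in this step, C4-O5 drops to a single bond, and O5 ends with the negative charge of the product.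

The forecaster reasoned that such a nucleophile would be soft and rather weak. It reasoned that the step would move charge from a delocalized carbon onto a localized oxygen. The forecaster judged that this shift would leave the step close to thermoneutral or slightly uphill, and that the transition state would be pushed toward the product side. Attack at C4 should be helped by the vinyl group, which would lower the energy of the carbonyl pi star orbital. The forecaster argued that charge transfer into that orbital would need a pyramidalizing C4 and a fairly short forming bond. From the delocalized nucleophile and the localized product, the forecaster inferred an estimate for the barrier above the separated molecules. It guessed a value for the C3-C4 distance as well, short of an early encounter yet still beyond a full single bond. Its last word was that the transition state would be central.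

On the calculation's side, the opening matter is the shape of the path: the path runs in one stage. The saddle point on it has a single imaginary frequency of 363i cm-1.

The energies need a common frame. Unless something else is named, barriers are counted from the separated molecules and given in electronic energy with zero-point energy, in a conductor-like polarizable continuum model of dimethyl sulfoxide, at ωB97M-V/def2-TZVP//B3LYP-D3(BJ)/ma-def2-SVP (with p functions on hydrogen); the geometries were optimised in that medium too. How high is the climb to that saddle point? On the geometries optimised at B3LYP-D3(BJ)/ma-def2-SVP (with p functions on hydrogen), the saddle point's and those of the minima on both sides, the barrier in electronic energy with zero-point energy above the separated molecules in a conductor-like polarizable continuum model of dimethyl sulfoxide comes to 5.4 kcal/mol at B3LYP-D3(BJ)/ma-def2-SVP (with p functions on hydrogen), 8.4 kcal/mol at M06-2X/def2-TZVP, 6.5 kcal/mol at PBE0-D3(BJ)/def2-TZVP, 9.7 kcal/mol at ωB97X-D/def2-TZVP and 8.4 kcal/mol at ωB97M-V/def2-TZVP. The blind forecast of 13.0 kcal/mol for the barrier in electronic energy with zero-point energy above the separated molecules at ωB97M-V/def2-TZVP//B3LYP-D3(BJ)/ma-def2-SVP (with p functions on hydrogen) in a conductor-like polarizable continuum model of dimethyl sulfoxide proved 4.6 kcal/mol too high.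

Comparing the two sides of the step yields a reaction energy of 3.2 kcal/mol in electronic energy with zero-point energy between the separate, relaxed molecules of the two sides at ωB97M-V/def2-TZVP//B3LYP-D3(BJ)/ma-def2-SVP (with p functions on hydrogen) in a conductor-like polarizable continuum model of dimethyl sulfoxide. The medium is the next question: the barrier, counted from the separated molecules, rises by 6.9 kcal/mol on the way from the gas phase into a conductor-like polarizable continuum model of dimethyl sulfoxide, at B3LYP-D3(BJ)/ma-def2-SVP (with p functions on hydrogen), both on the geometries optimised in a conductor-like polarizable continuum model of dimethyl sulfoxide, in electronic energy. For comparison, the barrier, counted from the separated molecules, rises by 6.1 kcal/mol on the way from the gas phase into a conductor-like polarizable continuum model of dichloromethane, at B3LYP-D3(BJ)/ma-def2-SVP (with p functions on hydrogen), both on the geometries optimised in a conductor-like polarizable continuum model of dimethyl sulfoxide, in electronic energy.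

Next come the two partners in their saddle-point shapes: the electronic distortion energy of partner A at B3LYP-D3(BJ)/ma-def2-SVP (with p functions on hydrogen) in a conductor-like polarizable continuum model of dimethyl sulfoxide, 7.9 kcal/mol, is smaller than that of partner B, 17.4 kcal/mol. Opposite that stands an electronic interaction energy of -21.5 kcal/mol between the two distorted partners at the transition state at B3LYP-D3(BJ)/ma-def2-SVP (with p functions on hydrogen) in a conductor-like polarizable continuum model of dimethyl sulfoxide. The frontier orbitals of the partners come next: the gap from the HOMO of partner A to the LUMO of partner B at B3LYP-D3(BJ)/ma-def2-SVP (with p functions on hydrogen), 3.3 eV, is smaller than the gap from the HOMO of partner B to the LUMO of partner A at B3LYP-D3(BJ)/ma-def2-SVP (with p functions on hydrogen), 7.8 eV.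

Charge is the following topic. Charges are IAO charges and bond orders are Wiberg bond orders in the IAO basis, at B3LYP-D3(BJ)/ma-def2-SVP (with p functions on hydrogen). Across the two partners, partner A has given up 0.50 e of charge at the transition state, and partner B has taken up 0.50 e of charge at the transition state. On the attacking atom, the calculation finds a charge of -0.69 e on C3 at the reactant end of the path, then a charge of -0.51 e on C3 at the transition state. The atom under attack has a charge of 0.27 e on C4 at the reactant end of the path, then a charge of 0.20 e on C4 at the transition state.

Now the geometry of the forming bond. The optimised path has C3-C4 at 1.62 Å at the product end of the path and C3-C4 at 1.97 Å at the transition state. The forecast of 2.05 Å for C3-C4 proved 0.08 Å too long, which counts as a hit.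

How far have the bonds come at this point? The structure carries a C3-C4 bond order of 0.53, a C4-O5 bond order of 1.39 and a C8-C3 bond order of 1.09. C3-C4 stands at 61% of its change in bond order. The blind forecast that the transition state would be central does not hold: the transition state is late.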